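`c1cc([C:5]2=[CH:7][C@H:10]3[CH:2]=[CH:9][C@@H:6]2[CH2:3][CH2:11]3)ccn1`

At the reactant end of the path the molecule is a bicycle with two bridgeheads, C6 and C10. The step as drawn is `c1cc([C:5]2=[CH:7][C@H:10]3[CH:2]=[CH:9][C@@H:6]2[CH2:3][CH2:11]3)ccn1>>c1cc(-[c:5]2[cH:6][cH:9][cH:2][cH:10][cH:7]2)ccn1.[CH2:3]=[CH2:11]`. Three bridges run between the bridgeheads. C5 and C7 form the one bridge, joined by a double bond, and C5 carries the pyridine ring through its carbon opposite the ring nitrogen. C9 and C2 form the second bridge, also joined by a double bond. C3 and C11 form the third, two methylene carbons joined by a single bond. Any two bridges close a six-membered ring with the bridgeheads. C6 is bonded to C5, C9 and C3, and C10 is bonded to C7, C2 and C11.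

Two bonds break in this step: C6-C3 and C10-C11. Both tie the saturated bridge to the bridgeheads. C3 and C11 leave as `[CH2:3]=[CH2:11]`, where C3-C11 rises to a double bond. The six carbons C5, C6, C9, C2, C10 and C7 remain as the benzene ring of `[cH:2]1[cH:9][cH:6][c:5](-c2ccncc2)[cH:7][cH:10]1`, and the pyridine ring stays on C5.

The step drawn here, read from left to right, is a retro-Diels-Alder loss of an alkene from a bicyclooctadiene to an arene.

Unless something else is named, an energy here is an electronic energy at B3LYP-D3(BJ)/def2-SVP in the gas phase and a barrier is counted from the minimum at the reactant end of the path. Likewise, bond orders are Wiberg bond orders in the IAO basis and charges are IAO charges.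

The atoms to watch are the two bridgeheads and their partners in the saturated bridge, C3 and C11. Here is where they stand at the opening of the stretch: 1% into the stretch of the path in which the bonds change, the electronic energy at B3LYP-D3(BJ)/def2-SVP in the gas phase stands at 5.1 kcal/mol above the minimum at the reactant end of the path; C6-C3 is 1.67 Å long (bond order 0.91), C10-C11 is 1.69 Å long (0.90).

The path runs in one stage. Where does the transition state lie? The transition state lies at 44% of the stretch of the path in which the bonds change.

How high does the path climb to reach it? The calculation finds a barrier of 29.4 kcal/mol in electronic energy above the minimum at the reactant end of the path at B3LYP-D3(BJ)/def2-SVP in the gas phase. Beside that barrier stands a barrier of 35.6 kcal/mol in electronic energy above the minimum at the reactant end of the path at ωB97M-V/def2-TZVP//B3LYP-D3(BJ)/def2-SVP in the gas phase.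

How far have the bond changes come at the transition state? Judged by how far the bond changes have come at the transition state, 50% on average (under 40% early, over 60% late), the transition state is central; the per cent of the stretch says where it lies on the way, which is another measure.

Do C6-C3 and C10-C11 change together or one after the other? Along the path C10-C11 and C6-C3 change together. Each bond has its own midpoint: C6-C3 reaches half of its change at 45% of the stretch of the path in which the bonds change, and C10-C11 reaches half of its change at 43% of that stretch.

Which of the two stands further along at the transition state? C10-C11 and C6-C3 are about equally far along at the transition state.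

Back to the bridgeheads C6 and C10 and their bonds to the saturated bridge, at the last point to look at: 49% into the stretch of the path in which the bonds change, the electronic energy at B3LYP-D3(BJ)/def2-SVP in the gas phase stands at 29.1 kcal/mol above the minimum at the reactant end of the path; C6-C3 is 2.13 Å long (bond order 0.42), C10-C11 is 2.16 Å long (0.40).

The path goes on beyond the point at 49% of that stretch: the energy there is still 34.1 kcal/mol above the minimum at the product end of the path. For the step the calculation gives a -5.0 kcal/mol reaction energy in electronic energy between the minima at the two ends of the path at B3LYP-D3(BJ)/def2-SVP in the gas phase.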